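In `COC(=O)[C@H]1[C@H](S(C)(=O)=O)[C@:6]2(C)[N:5]=[N:3][C@H:4]1[N:9]=[N:8]2>>COC(=O)[C@H]1[C@H](S(C)(=O)=O)[C:6](C)=[N:5][N:3]=[CH:4]1.[N:9]#[N:8]`, C6 carries a methyl group and C4 carries one hydrogen. The carbon next to C6 bears a methylsulfonyl group, the carbon next to C4 bears a methyl ester, and these two carbons are bonded to each other, each with one hydrogen of its own. The starting material is a single neutral molecule in which three links run between C6 and C4: that two-carbon link, the pair N5 and N3, and the pair N8 and N9. Each nitrogen pair is drawn with a double bond between its two atoms; N5 and N8 are bonded to C6, and N3 and N9 are bonded to C4. The reaction takes out one nitrogen pair. C6-N8 and N9-C4 break, and N8-N9 rises to a triple bond in the dinitrogen molecule that leaves. The other product is a ring of six atoms, four carbons and two nitrogens. In it, C6-N5 rises to a double bond at the methyl-bearing carbon, C4-N3 rises to a double bond at the carbon with the hydrogen, and N3-N5 drops to a single bond.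

A card (the numbers of one class's reactions, counted together) of this reaction's class rests on 30 reactions that we have computed ourselves; each is, as drawn, a retro-Diels-Alder loss of dinitrogen from the bridged adduct of an azine and an alkene or allene; without exception they start from the adduct of 3-methyl-1,2,4,5-tetrazine and an (E)-1,2-disubstituted alkene. The setting: electronic energy, ωB97M-V/def2-TZVP//B3LYP-D3(BJ)/def2-SVP, the gas phase; a barrier is measured from the minimum at the reactant end of the path. The card's barriers: median 12.0 kcal/mol; eight in ten from 11.4 kcal/mol to 13.0 kcal/mol. With each member left out in turn, the median of the others misses its barrier by 0.6 kcal/mol on the mean and comes within two kcal/mol for 100% of them. Without this reaction in the count the card's median, its estimate, is 12.1 kcal/mol. For this reaction the calculation gives a barrier of 10.5 kcal/mol. Of the card's barriers eight in ten fill a range, and this one lies under its lower end. Estimate and calculation lie 1.6 kcal/mol apart, the estimate too high; on the mean the card errs by 0.6 kcal/mol, so this miss is the larger. Of the two breaking bonds the card counts, in each reaction, the shorter and the longer; at the saddle point, for the shorter breaking bond (N9-C4 here) eight of ten of the card's reactions have 1.77 Å to 1.81 Å, the card estimates 1.79 Å, and the calculation gives 1.76 Å; for the longer breaking bond (C6-N8 here) eight of ten of the card's reactions have 1.81 Å to 1.85 Å, the card estimates 1.83 Å, and the calculation gives 1.83 Å.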